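`CC(=O)c1ccc([C:10]#[N+:7][N-:6][CH:1]=[C:5](C)[CH3:8])cc1`

On C10 of the reactant sits a benzene ring with an acetyl group para to it, and on N6 sits a vinyl group whose far carbon, C5, carries two methyl groups: `CC(=O)c1ccc([C:10]#[N+:7][N-:6][CH:1]=[C:5](C)[CH3:8])cc1>>CC(=O)c1ccc(/[CH:10]=[N:7]/[N:6]=[CH:1]\[C:5](C)=[CH2:8])cc1`. The step drawn here, read from left to right, is a [1,6] shift of hydrogen from a methyl group, cis to the dipole on the far carbon of the vinyl group, to the nitrile carbon of an N-vinyl nitrile imine, giving an azine. This shift is one of two rival steps of this nitrile imine, and this calculation does not show it to beat the other, ring closure to a 4H-pyrazole.

In the reactant, C10 is triple-bonded to N7, which carries a formal positive charge, and the neighbouring N6 carries a formal negative charge. C1 bears one hydrogen and is double-bonded to C5. One of the two methyl groups on C5 is built on C8, and this is the group that gives up H8. Counting along the chain from C8 through C5, C1, N6 and N7 to C10 gives six atoms, with the two ends of the shift at C8 and C10. H8 passes from C8 to C10: the H8-C8 bond breaks and the H8-C10 bond forms. C10 starts with no hydrogen, bonded to the benzene ring and N7 alone, and ends with one. Along the chain, C8-C5 rises to a double bond, C5-C1 drops to a single bond and C1-N6 rises to a double bond, while N7-C10 is drawn triple on the left and double on the right. The product carries no formal charges, and C8 stands in it as a methylene end beside the remaining methyl group on C5.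

The barriers told here are electronic energies, all at B3LYP-D3(BJ)/def2-SVP; every structure stays as optimised in the gas phase; a solvent model changes the energy alone; as its zero a barrier has the reactant at its lowest located minimum. This step's barrier stands at 26.1 kcal/mol in the gas phase and at 25.6 kcal/mol in a conductor-like polarizable continuum model of acetonitrile, a shift of -0.5 kcal/mol with the change of medium. In the class as counted, 99 steps, the median shift of the barrier is -0.7 kcal/mol; eight of ten lie between -1.1 kcal/mol and -0.3 kcal/mol; this step is one of the counted; it lies within that span. If a further step of this class is in question, the class's rule gives that step's barrier in the conductor-like model of acetonitrile as the one in the gas phase less 0.7 kcal/mol; the margin that goes with the estimate is 0.4 kcal/mol (so far does the span reach from its median); what the margin covers is the shift's spread among the counted steps, not a model's error; at 0.4 kcal/mol the margin is over half of the median's 0.7 kcal/mol: the rule says which way the barrier shifts rather than how far. On the present step 26.1 kcal/mol less 0.7 kcal/mol comes out at 25.4 kcal/mol; the calculation in the conductor-like model of acetonitrile gives 25.6 kcal/mol, so that 0.2 kcal/mol lies between the two, inside the margin; without the 0.7 kcal/mol of the rule the gap is 0.5 kcal/mol.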